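On seeing the spiro epoxide `C1CC2(C1)CO2`, the forecaster thought of the divalent carbon that the step would leave behind. The labelled reaction is `C1C[C:8]2(C1)[O:7][CH2:2]2>>C1C[CH:8]([O+:7]=[CH-:2])C1`. As drawn, the three-membered ring holds C2, O7 and C8, and C8 is at the same time a member of the four-membered carbon ring. C2-C8 breaks, C2-H2 breaks, and C8-H2 forms. O7 stays bonded to both carbons throughout. In the product `[CH-:2]=[O+:7][CH:8]1CCC1` the atom C2 keeps a single hydrogen and is written with a formal negative charge next to a formally positive O7, while C8 now bears the former H2. The three reacting atoms C2, C8 and H2 form a ring of three atoms at the transition state.

The forecaster reasoned that a carbon with only two partners would lie at high energy beside a closed-shell epoxide, even with support from the lone pair of the neighbouring oxygen. It expected the opening of the small ring to give back only a small part of that cost. The forecaster inferred that a step with so costly a product should have its saddle point on the product side. It pictured the ring carbon-carbon bond as largely broken there, and it expected the new bond from the spiro carbon to hydrogen to be substantially formed. The forecaster assumed that the four-membered ring would take no part and would offer the accepting carbon no special help. The forecaster argued that one bond would have to be given up almost entirely while the hydrogen crossed a ring that was itself opening, so the barrier should be very high. Its guesses for the two distances at the saddle point should be read in that light: a stretched carbon-carbon separation, and a bond to hydrogen expected to be still somewhat longer than a finished one.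

The geometry comes next. At the start the calculation gives a C2-C8 distance of 1.47 Å at the reactant end of the path and a C2-H2 distance of 1.10 Å. The saddle point shows lengths of 1.17 Å for C8-H2 and 1.59 Å for C2-H2 and 1.89 Å for C2-C8 at the transition state. For reference, the finished bond has a C8-H2 distance of 1.10 Å at the product end of the path. The migrating hydrogen can be placed between its two carbons: C2-H2 at the transition state, 1.59 Å, is longer than C8-H2, 1.17 Å.

How far has each bond changed at that point? For this question by bond order is meant the Wiberg bond order in the IAO basis, by charge the IAO charge, at B3LYP-D3(BJ)/def2-SVP. The calculation finds that C8-H2 has covered 73% of the way to its product bond order at the transition state, that C2-H2 has covered 77% of the way to its product bond order, and that C2-C8 has covered 70% of the way to its product bond order. As a mean, the three forming and breaking bonds have made 73% of their change in bond order on average, and the calculation gives a synchronicity of 0.97 at the transition state. Of the two bonds being given up, the bond order of C2-C8 at the transition state, 0.34, is larger than that of C2-H2, 0.22. The bond from C2 to the oxygen shows a bond order of 1.02 for C2-O7 at the transition state. As for the course of the whole event, the path has a single stage.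

The charges on the reacting atoms can be followed as well. The calculation starts from C2 with a charge of -0.07 e at the reactant end of the path and C8 with a charge of 0.21 e. At the saddle point it gives C2 with a charge of -0.11 e at the transition state and C8 with a charge of 0.15 e. The hydrogen in transit appears as H2 with a charge of 0.16 e.

The question of height remains. Here energies are given in electronic energy at ωB97M-V/def2-TZVP//B3LYP-D3(BJ)/def2-SVP in the gas phase, unless something else is named, and a barrier is counted from the minimum at the reactant end of the path. The calculation gives a barrier of 78.3 kcal/mol in electronic energy above the minimum at the reactant end of the path at ωB97M-V/def2-TZVP//B3LYP-D3(BJ)/def2-SVP in the gas phase. The product minimum is reached with a reaction energy of 46.2 kcal/mol in electronic energy between the minima at the two ends of the path at ωB97M-V/def2-TZVP//B3LYP-D3(BJ)/def2-SVP in the gas phase. Other functionals were applied to the same geometry: the same saddle point gives a barrier in electronic energy above the minimum at the reactant end of the path in the gas phase of 80.5 kcal/mol at B3LYP-D3(BJ)/def2-SVP, 79.9 kcal/mol at M06-2X/def2-TZVP and 78.3 kcal/mol at ωB97M-V/def2-TZVP.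

The guesses can now be taken one by one. On the place of the saddle point along the path: the blind forecast that the transition state would be late holds: the saddle point is late. On the ring bond that opens: the blind forecast of 2.10 Å for C2-C8 at the transition state came out 0.21 Å too long. On the new bond to hydrogen: the forecast of 1.35 Å for C8-H2 came out 0.18 Å too long. On the height: the blind forecast of 60.0 kcal/mol for the barrier in electronic energy above the minimum at the reactant end of the path at ωB97M-V/def2-TZVP//B3LYP-D3(BJ)/def2-SVP in the gas phase came out 18.3 kcal/mol too low.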